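Look first at the sulfur. In `C[C:7](C)([S@@+:8](c1ccco1)[CH2-:5])[CH3:9]>>c1coc([S:8][CH3:5])c1.C[C:7](C)=[CH2:9]`, S8 carries a positive charge and three groups: a furan ring, a tert-butyl group attached through C7, and a methylene end, C5, which carries the negative charge. C7 is bonded to S8, to two methyl groups and to C9. C9 is a third methyl group of the tert-butyl unit, and H9 is one of its hydrogens. Reading across the arrow, H9-C5 forms, H9-C9 breaks, C7-S8 breaks, and C9-C7 rises to a double bond. S8 keeps the furan ring and C5, which is now a methyl group, in the sulfide `CSc1ccco1`, and the rest leaves as the alkene `C=C(C)C`. As drawn, from left to right, this step is an alpha',beta elimination of a free sulfonium ylide over five centres, the ylide carbon taking the beta hydrogen, giving an alkene and a sulfide.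

For anyone weighing this step, the open questions are plain. How high is the barrier? What does each other level do to that number? And what energy separates the two sides?

The saddle point and the minima on both sides were optimised at B3LYP-D3(BJ)/def2-SVP in the gas phase, and every other level is a single point on those geometries. Unless something else is named, an energy here is an electronic energy at B3LYP-D3(BJ)/def2-SVP in the gas phase and a barrier is counted from the reactant at its lowest located minimum.

Take the basis set on its own to begin with. From B3LYP-D3(BJ)/def2-SVP to B3LYP-D3(BJ)/def2-TZVP//B3LYP-D3(BJ)/def2-SVP the barrier, counted from the reactant at its lowest located minimum, rises by 3.1 kcal/mol; both barriers are in electronic energy in the gas phase. The next level has a different functional and a different basis set. From B3LYP-D3(BJ)/def2-SVP to M06-2X/6-311+G(d,p)//B3LYP-D3(BJ)/def2-SVP the barrier, counted from the reactant at its lowest located minimum, rises by 6.4 kcal/mol; both barriers are in electronic energy in the gas phase. After that comes a level that changes the functional alone. From B3LYP-D3(BJ)/def2-SVP to ωB97X-D/def2-SVP//B3LYP-D3(BJ)/def2-SVP the barrier, counted from the reactant at its lowest located minimum, rises by 4.9 kcal/mol; both barriers are in electronic energy in the gas phase. The last level keeps that functional and changes the basis set. From B3LYP-D3(BJ)/def2-SVP to ωB97X-D/def2-TZVP//B3LYP-D3(BJ)/def2-SVP the barrier, counted from the reactant at its lowest located minimum, rises by 8.4 kcal/mol; both barriers are in electronic energy in the gas phase.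

So how high is the climb from the reactant to this saddle point? On the geometries optimised at B3LYP-D3(BJ)/def2-SVP, the saddle point's and those of the minima on both sides, the barrier in electronic energy above the reactant at its lowest located minimum in the gas phase comes to 9.3 kcal/mol at B3LYP-D3(BJ)/def2-SVP, 12.4 kcal/mol at B3LYP-D3(BJ)/def2-TZVP, 15.7 kcal/mol at M06-2X/6-311+G(d,p), 14.2 kcal/mol at ωB97X-D/def2-SVP and 17.7 kcal/mol at ωB97X-D/def2-TZVP.

That leaves the two ends of the step, with the sulfide and the alkene counted apart. The calculation starts from a -32.8 kcal/mol reaction energy in electronic energy between the separate, relaxed molecules of the two sides at B3LYP-D3(BJ)/def2-SVP in the gas phase. Next come a -32.2 kcal/mol reaction energy in electronic energy between the separate, relaxed molecules of the two sides at B3LYP-D3(BJ)/def2-TZVP//B3LYP-D3(BJ)/def2-SVP in the gas phase and a -34.8 kcal/mol reaction energy in electronic energy between the separate, relaxed molecules of the two sides at M06-2X/6-311+G(d,p)//B3LYP-D3(BJ)/def2-SVP in the gas phase. The remaining two entries are a -34.0 kcal/mol reaction energy in electronic energy between the separate, relaxed molecules of the two sides at ωB97X-D/def2-SVP//B3LYP-D3(BJ)/def2-SVP in the gas phase and a -32.7 kcal/mol reaction energy in electronic energy between the separate, relaxed molecules of the two sides at ωB97X-D/def2-TZVP//B3LYP-D3(BJ)/def2-SVP in the gas phase.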